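Start with what you can read off the drawing, before any number. In `C/[CH:7]=[CH:1]\C=O` C1 bears the formyl group, C7 bears the methyl group, and a double bond joins the two carbons. In `[N-:5]=[N+:3]=[O:2]` you have a chain of three atoms with N3 in the middle, the formal positive charge on N3, the formal negative charge on N5, and O2 at the other end. Neither end of the chain carries a substituent.

What can these two molecules do with each other? Each end of the chain can go to either carbon, and that gives you a fork. One path joins O2 to C7 and N5 to C1: `[N-:5]=[N+:3]=[O:2].C/[CH:7]=[CH:1]\C=O>>C[C@H:7]1[O:2][N:3]=[N:5][C@H:1]1C=O`. We call it the formyl-bearing carbon at nitrogen path. The other joins O2 to C1 and N5 to C7: `[N-:5]=[N+:3]=[O:2].C/[CH:7]=[CH:1]\C=O>>C[C@H:7]1[N:5]=[N:3][O:2][C@H:1]1C=O`. That one is the formyl-bearing carbon at oxygen path. Either way two bonds form and the product is a ring of five atoms. On both paths O2-N3 and C7-C1 each drop to a single bond.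

Which way would you bet from the structures alone? The forecaster reasoned that N5 would hold the bulk of the highest occupied orbital of the chain, which is probably mistaken, as in nitrous oxide that orbital is larger on the oxygen. The forecaster reasoned that the empty orbital of the alkene would be polarised toward C7 and away from the carbonyl. It reasoned that this pairing would join N5 to C7 and let O2 take C1. On its premise about N5, an orbital mismatch in the other orientation should cost energy. The forecaster expected that the formyl-bearing carbon at oxygen path would have the lower barrier, and that a gap would separate the two.

The level is ωB97M-V/def2-TZVP//B3LYP-D3(BJ)/def2-SVP in the gas phase, the energies are given in electronic energy and a barrier is counted from the separated molecules, unless something else is named. The blind forecast that the formyl-bearing carbon at oxygen path would have the lower barrier does not hold: the barrier in electronic energy above the separated molecules at ωB97M-V/def2-TZVP//B3LYP-D3(BJ)/def2-SVP in the gas phase on the formyl-bearing carbon at oxygen path, 30.4 kcal/mol, is higher than that on the formyl-bearing carbon at nitrogen path, 27.8 kcal/mol. On the size of the gap, the blind forecast of 3.0 kcal/mol for the gap by which the formyl-bearing carbon at oxygen path would lie below the other, both barriers taken in electronic energy above the separated molecules at ωB97M-V/def2-TZVP//B3LYP-D3(BJ)/def2-SVP in the gas phase, came out 5.6 kcal/mol too large.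

Now put the two paths side by side. The barrier in electronic energy above the separated molecules at ωB97M-V/def2-TZVP//B3LYP-D3(BJ)/def2-SVP in the gas phase of the formyl-bearing carbon at nitrogen path lies 2.6 kcal/mol below that of the formyl-bearing carbon at oxygen path. The formyl-bearing carbon at nitrogen path is favoured over the formyl-bearing carbon at oxygen path, of the paths computed.

What sets the two transition states apart? In each of them the reacting atoms form a ring of five atoms, and the formyl group is s-cis to the reacting double bond beside it. Before you compare them, fix your terms: the charges are IAO charges and the bond orders are of Wiberg's kind, in the IAO basis, at B3LYP-D3(BJ)/def2-SVP. Where do the two stand along their paths? The transition state is central in both paths. There is common ground in the forming bonds and the chain ends as well: the two paths are about the same in the mean share of their change in bond order that the two forming bonds have made, the charge on O2 and the charge on N5, all at the transition state.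

So look for what differs. How evenly do the two new bonds move? The synchronicity at the transition state of the formyl-bearing carbon at oxygen path, 0.78, is smaller than that at the transition state of the formyl-bearing carbon at nitrogen path, 1.00. Which new bond has moved further on the formyl-bearing carbon at oxygen path? At the transition state of the formyl-bearing carbon at oxygen path, N5-C7 is further along than O2-C1.

Next, turn to the two carbons of the alkene. The calculation assigns a charge of -0.14 e on C1 at the transition state of the formyl-bearing carbon at oxygen path and a charge of -0.06 e on C7. The formyl-bearing carbon at nitrogen path shows a charge of -0.20 e on C1 at the transition state of the formyl-bearing carbon at nitrogen path and a charge of 0.00 e on C7.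

And what about the two products, the rings you drew at the start? The reaction energy in electronic energy between the separate, relaxed molecules of the two sides at ωB97M-V/def2-TZVP//B3LYP-D3(BJ)/def2-SVP in the gas phase on the formyl-bearing carbon at oxygen path, -9.6 kcal/mol, and that on the formyl-bearing carbon at nitrogen path, -8.7 kcal/mol, are about the same.

One comparison of barriers remains for you to weigh beside the gap: the barrier in electronic energy above the separated molecules at B3LYP-D3(BJ)/def2-SVP in the gas phase on the formyl-bearing carbon at nitrogen path, 23.8 kcal/mol, is lower than that on the formyl-bearing carbon at oxygen path, 25.6 kcal/mol.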